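Student: What actually happens along the path when this open chain closes to a ring?

Tutor: Take it slowly, and read the drawing atom by atom. We begin at the reactant end of the path, where every bond still stands as drawn on the left of this reaction: `Clc1ccccc1[C:3](=[CH2:8])[N-:9][N+:6]#[C:7]c1ccccc1>>Clc1ccccc1[C:3]1=[N:9][N:6]=[C:7](c2ccccc2)[CH2:8]1`. On the left, C3 carries the chlorophenyl ring, a double bond to the methylene carbon C8 and a single bond to N9. N9 bears a formal negative charge and N6 a formal positive charge. N6 is joined to N9 and, by a triple bond, to C7, and C7 carries the phenyl ring. So the atoms C8, C3, N9, N6 and C7 make up an open chain, with C8 and C7 as its two ends.

On the right, C7-C8 closes a five-membered ring, which reads C3, N9, N6, C7, C8 around its rim, and no formal charge remains. C7-C8 is the one bond that forms. C8 carries two hydrogens on both sides, so no hydrogen moves. Among the bonds whose drawn order changes, C3-C8 drops to a single bond, N9-C3 rises to a double bond, and C7-N6 drops to a double bond.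

The step drawn here, read from left to right, is a 1,5-electrocyclisation of an N-vinyl nitrile imine.

The bond to watch along the path is C7-C8. For the numbers ahead, energies are given in electronic energy at B3LYP-D3(BJ)/def2-SVP in the gas phase, unless something else is named, and a barrier is counted from the minimum at the reactant end of the path. As for the bonds, charges are IAO charges and bond orders are Wiberg bond orders in the IAO basis.

How high is the climb to the closure of C7-C8? The calculation finds a barrier of 15.3 kcal/mol in electronic energy above the minimum at the reactant end of the path at B3LYP-D3(BJ)/def2-SVP in the gas phase. Beside it stands a barrier of 12.1 kcal/mol in electronic energy above the minimum at the reactant end of the path at ωB97M-V/def2-TZVP//B3LYP-D3(BJ)/def2-SVP in the gas phase.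

Where does the transition state lie? The transition state lies at 31% of the stretch of the path in which the bonds change. Now look at the two chain ends, C7 and C8, in the computed structure: at 31% of the stretch of the path in which the bonds change the electronic energy at B3LYP-D3(BJ)/def2-SVP in the gas phase is 15.3 kcal/mol above the minimum at the reactant end of the path, with C7-C8 at 2.43 Å (bond order 0.31).

How far has the change around C7-C8 come at the transition state? Judged by how far the bond change has come at the transition state, 25% (under 40% early, over 60% late), the transition state is early; the per cent of the stretch says where it lies on the way, which is another measure. The path has a single stage.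

Where on the way does C7-C8 reach the middle of its change? C7-C8 reaches half of its change at 49% of the stretch of the path in which the bonds change.

Look once more at C7 and C8, now with the ring atoms C3, N9 and N6 in mind: at 100% of the stretch of the path in which the bonds change the electronic energy at B3LYP-D3(BJ)/def2-SVP in the gas phase is 25.6 kcal/mol below the minimum at the reactant end of the path, with C7-C8 at 1.64 Å (bond order 0.96). Note that the point at 100% of that stretch is not the path's end: its energy stands 18.8 kcal/mol above the minimum at the product end of the path. The step has a reaction energy in electronic energy between the minima at the two ends of the path at B3LYP-D3(BJ)/def2-SVP in the gas phase that comes to -44.4 kcal/mol. With the geometries unchanged, a better level, ωB97M-V/def2-TZVP, gives this step a reaction energy of -53.7 kcal/mol.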